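Every bond stays in place throughout the step treated here, and the structure at the finish is drawn exactly as the structure at the outset. The source of both geometries and energies is a neural network potential named OrbMol v2. The first example is `[c:2]1([Cl:8])cc([C@H](C)C(=O)O)c[cH:7][c:4]1-[c:5]1[c:1](F)cc(-c2nc(c(nc2C)C)C(N)=O)c[cH:6]1`, case A, in which C4 and C5 each belong to a benzene ring. Opposite C5, its ring carries a pyrazine ring, and that pyrazine ring bears two methyl groups and a primary amide. Opposite C4, its ring carries a propanoic acid chain, attached through the carbon next to the acid group. The second example is `C1OC(=NC[C@]1(CO)C)Nc1cc(F)c([O:9]c2ncnc3[nH][cH:16][c:15]([c:10]32)-[c:14]2[c:11](F)cc(OC)c[cH:12]2)c(F)c1`, case B, in which C14 belongs to a benzene ring with a methoxy group opposite it, while C15 belongs to a five-membered pyrrole ring. That pyrrole ring shares an edge with a pyrimidine ring. The ether oxygen O9 links the pyrimidine ring to a difluorinated benzene ring, and this ring carries, through an amino link, a six-membered ring holding nitrogen and oxygen. The step, each time, is a rotation around the bond that joins two aromatic rings, by way of the flat form. The ring of C5 and the ring of C14 present the same pair of neighbours to the moving bond, whereas their partner rings present different pairs. The partner of the first ring is six-membered, and the partner of the second is five-membered. Next to the axis of case A, C7 bears a hydrogen, C2 bears a chlorine, C6 bears a hydrogen and C1 bears a fluorine. Of the four atoms beside the axis of case B, C16 bears a hydrogen, C10 belongs to a fused ring, C12 bears a hydrogen and C11 bears a fluorine. The molecules differ in more than the groups next to the axis. The turn carries each edge of one ring past an edge of the other at a single moment. The twist about C4-C5 of case A goes from about 60° at the outset to 0° at the top and to about 60° at the finish. At the top C2 of case A faces C6 and C7 faces C1. On the edge where C2 of case A faces C6, the closest contact at the top is Cl8···H6 at 2.24 Å. The twist of one ring against the other of case B is about 40° at the outset, 0° at the top and about 40° at the finish. At the top C10 of case B faces C12 and C16 faces C11. At the top, where C10 of case B meets C12, O9···H12 is down to 1.99 Å. The potential approximates ωB97M-V in def2-TZVPD. The energies along both paths come from the same calculation as these geometries. The zero is the starting minimum, with gas-phase electronic energy. The two energy profiles give a barrier of 11.1 kcal/mol for case A and a saddle point 3.3 kcal/mol above the start for case B. A single starting conformer stands behind each barrier. The end minus the start of case A comes to 0.0 kcal/mol, and the two count as level. From case B to case A the barrier goes up by 7.8 kcal/mol. The end minus the start of case B comes to 0.1 kcal/mol, and the two count as level. Each molecule has a single computed transition state here, and more may exist.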